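`O=C[C:9]1=[CH:7][CH2:2][S:1](=O)(=O)[CH2:4][CH:10]=[CH:5]1`

C2-S1 and C4-S1 are where you start, and here is the reaction they belong to: `O=C[C:9]1=[CH:7][CH2:2][S:1](=O)(=O)[CH2:4][CH:10]=[CH:5]1>>O=C/[C:9]([CH:7]=[CH2:2])=[CH:5]/[CH:10]=[CH2:4].O=[S:1]=O`. As drawn, from left to right, this step is a cheletropic loss of sulfur dioxide from a 2,7-dihydrothiepine 1,1-dioxide to a hexa-1,3,5-triene whose middle double bond is cis along the chain. What is the reactant? You have a seven-membered ring of six carbons and one sulfur, S1, which carries two oxygens and stands between the methylene carbons C2 and C4. Going round from C2, you meet C7, C9, C5, C10 and C4, with double bonds at C7-C9 and C5-C10. C9 bears the aldehyde group and no hydrogen, while C7, C5 and C10 carry one hydrogen each. What has to be broken? C2-S1 breaks and C4-S1 breaks, and S1 leaves with its two oxygens as sulfur dioxide. What has to be made? No new pair of atoms is joined. C2-C7 rises to a double bond, C9-C5 rises to a double bond and C10-C4 rises to a double bond, while C7-C9 drops to a single bond and C5-C10 drops to a single bond. Where does that leave you? You now have an open chain of six carbons with methylene ends at C2 and C4, and the aldehyde group is on C9. One level serves throughout, B3LYP-D3(BJ)/def2-SVP, and the energies are electronic; a solvent model enters by single points alone, on the geometries optimised in the gas phase; barriers are heights above the reactant at its lowest located minimum. For this step a barrier of 20.7 kcal/mol in the gas phase stands beside one of 21.7 kcal/mol in a conductor-like polarizable continuum model of toluene: a change of +1.0 kcal/mol. With 137 steps of this class counted, the shift of the barrier has +0.6 kcal/mol as its median and +0.1 kcal/mol to +0.8 kcal/mol as the span of eight in ten; this step, itself counted, lies above that span. Turning to a further step of this class, the barrier in the conductor-like model of toluene is estimated as the one in the gas phase plus 0.6 kcal/mol; that estimate has a margin of 0.5 kcal/mol (so far does the span reach from its median); the margin tells how well the one medium's barrier can stand in for the other's, nothing on the continuum model's accuracy; at 0.5 kcal/mol the margin is over half of the median's 0.6 kcal/mol: the rule says which way the barrier shifts rather than how far. For the step at hand, 20.7 kcal/mol plus 0.6 kcal/mol gives 21.3 kcal/mol, and the calculation in the conductor-like model of toluene has 21.7 kcal/mol, so that 0.4 kcal/mol lies between the two, inside the margin; had nothing been added, 1.0 kcal/mol would lie between the two; the margin goes by the span's longer side, so a step past the end that lies nearer the median may still be inside it. With the geometries unchanged, a better level, ωB97M-V/def2-TZVP, gives this step a gas-phase barrier of 37.9 kcal/mol.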